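The forecaster had the drawn structures, the list of bonds that change and the question asked; it had no energy, no length and no bond order from any calculation. The reactant is `N[CH:1]([C:7](=O)C[CH:5]=[O:6])[NH2:3]`. C1 carries two amino groups, one of them N3 with its hydrogen H3, and it is bonded to the ketone carbon C7. A methylene group joins C7 to the aldehyde carbon C5, which is double-bonded to O6. The products are `[H]/[N:3]=[CH:1]/N` and `O=[C:7]1C[CH:5]1[OH:6]`. Between the two pictures C1-C7 breaks and N3-H3 breaks, while C7-C5 forms and O6-H3 forms. In the drawings C1-N3 rises to a double bond and C5-O6 drops to a single bond. The second product holds a ring of three carbon atoms, in which C7 keeps its carbonyl oxygen and C5 bears the new hydroxyl group. The reacting atoms C1, C7, C5, O6, H3 and N3 make up a ring of six atoms at the saddle point.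

On the barrier, the forecaster reasoned that C7 must exchange C1 for C5 with poor orbital overlap, and that the small ring would add to the cost as it closes. It thought that the second amino group on C1 would stabilise the developing cationic character of that fragment, and that the proton moving to O6 would neutralise the developing negative charge on oxygen. Even with this help the forecaster expected the barrier to be high. On the look of the transition state, the forecaster argued that a step costing so much energy should have a saddle point close to the products. C1-C7 should therefore be largely broken there. The proton was expected to be the harder call. The forecaster reasoned that the fragment around C1 would become acidic as C1-C7 is cleaved, and that O6 would become basic as C7-C5 is made. H3 should then sit closer to oxygen than to nitrogen, somewhat beyond the middle of its transfer. The transition state as a whole was expected to be late.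

The saddle point and the energies are the RGD1 data set's: electronic energies at B3LYP-D3/TZVP in the gas phase, each side as the set optimised it, each molecule on its own. The set assigned the saddle point to this reaction with a trained classifier and reports no path followed from it at a DFT level. Bond orders (Wiberg, IAO basis) and IAO charges are ours, at B3LYP-D3(BJ)/def2-SVP on the set's geometries.

The geometry of the saddle point comes before the energies. For the carbon-carbon bond that is given up, the optimised structure has C1-C7 measuring 2.44 Å at the transition state, and the forecast of 2.40 Å for C1-C7 was 0.04 Å too short, which counts as a hit. Its bond order tells how much of it remains: C1-C7 has made 80% of its change in bond order. The new ring bond appears as C7-C5 measuring 1.73 Å, and C7-C5 has made 64% of its change in bond order. The proton is the next question. The saddle point shows N3-H3 measuring 1.06 Å and O6-H3 measuring 1.59 Å. On the contact to oxygen, the forecast of 1.20 Å for O6-H3 was 0.39 Å too short. In terms of bond order, N3-H3 has made 19% of its change in bond order, and O6-H3 has made 16% of its change in bond order. The two halves of the proton transfer can be set side by side: N3-H3 and O6-H3 are about equally far along at the transition state. Against the carbon skeleton, at the transition state, C1-C7 is further along than N3-H3, and C7-C5 is further along than O6-H3 at the transition state. The two bonds that only change their order stand as C1-N3 with a bond order of 1.37 at the transition state and C5-O6 with a bond order of 1.42. The unevenness among the changing bonds is expressed by a synchronicity of 0.59 at the transition state. Over the whole set, on average the four forming and breaking bonds stand at 45% of their change in bond order at the transition state. The blind forecast that the transition state would be late does not hold: the transition state is central.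

The energies remain. Between the reactant and the two products the data set has a reaction energy of 48.5 kcal/mol. For the back reaction there is a reverse barrier above the separate products that comes to 13.3 kcal/mol. In the forward direction the calculation gives a barrier of 61.9 kcal/mol above the reactant, and the blind forecast of 65.0 kcal/mol for the barrier was 3.1 kcal/mol too high.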